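In the reaction `C[C:9](=[O:8])[N:6](C1OCCO1)[SiH3:5]>>C/[C:9]([O:8][SiH3:5])=[N:6]\C1OCCO1`, N6 carries three groups: a silyl group, which is Si5 with its three hydrogens; the carbonyl carbon C9; and a saturated ring, joined through one of its carbons. C9 bears a methyl group and the doubly bonded oxygen O8, so the reactant is an acetamide with silicon on its nitrogen. The ring has five atoms, three of them carbon and two oxygen. Its two oxygens flank the carbon bonded to N6, and the two remaining ring carbons are methylene groups that join the oxygens.

How are the reacting atoms linked? They form a chain as drawn: Si5 on N6, N6 on C9, C9 on O8. N6 and O8 are both bonded to C9 and not to each other.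

Which bonds change?

As drawn, from left to right, this step is a 1,3-shift of a silyl group from nitrogen to oxygen.

One bond breaks and one forms: Si5-N6 breaks, and a new Si5-O8 bond forms. Two others change their order: N6-C9 rises to a double bond, and C9-O8 drops to a single bond.

What is new in the product? In `C/[C:9](=[N:6]\C1OCCO1)[O:8][SiH3:5]`, O8 now bears the silyl group and C9, and N6 bears only C9 and the ring carbon. Every atom is uncharged as drawn on both sides and none is gained or lost, so reactant and product are isomers. The ring and the methyl group are drawn unchanged.

Counted from the reactant at its lowest located minimum: electronic energies, gas phase, geometries from B3LYP-D3(BJ)/def2-SVP throughout.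

At B3LYP/def2-SVP this step's barrier is 14.5 kcal/mol, at B3LYP-D3(BJ)/def2-SVP 14.8 kcal/mol: a move by +0.3 kcal/mol.

In its class, 105 steps computed alike, the same change comes to +1.0 kcal/mol in the median and to between +0.5 kcal/mol and +1.4 kcal/mol in eight of ten: this step lies under the lower end of that span.

What to allow for on a next step of this class computed alike: 0.5 kcal/mol around the barrier at B3LYP/def2-SVP with the class's median added, as in eight of ten or more of these steps.

For this step the sum did not come within the allowance: 15.5 kcal/mol, 0.7 kcal/mol from its barrier at B3LYP-D3(BJ)/def2-SVP; taken as it is, the barrier at B3LYP/def2-SVP misses that at B3LYP-D3(BJ)/def2-SVP by 0.3 kcal/mol; this step is one of the 105 steps counted.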